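`C1CC1/[CH:9]=[S+:7]/[O-:2].FC(F)(F)[C:3]#[CH:8]`

What has to be made and broken at C9-C8, O2-C3, C9-S7 and C8-C3 in `C1CC1/[CH:9]=[S+:7]/[O-:2].FC(F)(F)[C:3]#[CH:8]>>FC(F)(F)[C:3]1=[CH:8][C@@H:9](C2CC2)[S:7][O:2]1`, and how high is the barrier?

As drawn, from left to right, this step is a 1,3-dipolar cycloaddition of a sulfine (a thiocarbonyl oxide) to an alkyne.

Take the two new bonds in turn. C9-C8 forms between the sulfine carbon that carries the cyclopropyl ring and the alkyne carbon that carries hydrogen. O2-C3 forms between the negatively charged oxygen and the alkyne carbon that carries the trifluoromethyl group. As drawn, no bond breaks outright. C9-S7, a double bond in the sulfine, drops to a single bond. C8-C3 is a triple bond in the alkyne and a double bond in the product. S7 and O2 are joined by a single bond on both sides of the arrow as drawn.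

Now the atoms around these bonds. The sulfine is a chain of C9, S7 and O2, with a formal positive charge on S7 and a formal negative charge on O2. C9 bears one hydrogen and a cyclopropyl ring, a three-membered carbon ring that stands on no list of changing bonds. In the alkyne, C8 is the terminal carbon and C3 bears the trifluoromethyl group. At the saddle point the reacting atoms C9, C8, C3, O2 and S7 form a ring of five atoms.

The product carries no formal charges, and what is new in it is a five-membered ring closed by the two new bonds. C3 now bears O2, and C9 now bears C8 and is a stereocentre as drawn.

Electronic energies in the gas phase, barriers from the separated molecules; both levels on geometries from B3LYP-D3(BJ)/def2-SVP.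

At B3LYP/def2-SVP this step's barrier is 16.9 kcal/mol, at B3LYP-D3(BJ)/def2-SVP 9.6 kcal/mol: a move by -7.3 kcal/mol.

Of its class 511 steps are computed alike: for them that move has a median of -8.9 kcal/mol, and eight of ten lie between -10.6 kcal/mol and -6.8 kcal/mol: this step lies inside that span.

In eight of ten or more of these steps the class's median, added to the barrier at B3LYP/def2-SVP, gave the barrier at B3LYP-D3(BJ)/def2-SVP to within 2.1 kcal/mol: on a next step of the class computed alike allow for that much.

For this step too the sum came within the allowance: 8.0 kcal/mol, 1.6 kcal/mol from its barrier at B3LYP-D3(BJ)/def2-SVP. Oxidised sulfur needs a larger basis than def2-SVP. With the geometries unchanged, a better level, ωB97M-V/def2-TZVP, gives this step a barrier of 18.9 kcal/mol.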